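Here is the problem as it is set. Take the step `C[N:7](C)[C:3](=O)[NH:4][CH3:2]>>C[N:7](C)[CH3:2].O=[C:3]=[NH:4]`, in which one molecule gives two. The level is B3LYP-D3/TZVP in the gas phase and the energies are given in electronic energy, unless something else is named; a barrier is counted from the reactant as the data set optimised it on its own. The energies are the RGD1 data set's own, at B3LYP-D3/TZVP; the set assigned the saddle point to this reaction with a trained classifier and reports no path followed from it at a DFT level; bond orders and charges are ours, at B3LYP-D3(BJ)/def2-SVP on the data set's geometries. How high is the barrier of this step, and what is its reaction energy?

Now the solution, and you begin with the drawn structures alone. In the reactant `C[N:7](C)[C:3](=O)[NH:4][CH3:2]` the carbonyl carbon C3 carries two nitrogens. N7 bears two methyl groups, and N4 bears one hydrogen and the methyl carbon C2. In the products `C[N:7](C)[CH3:2]` and `O=[C:3]=[NH:4]` that methyl carbon sits on N7. Which bonds change between the two pictures? C2-N7 forms, C2-N4 breaks, and N7-C3 breaks. How do the reacting atoms lie at the saddle point? C2, N4, C3 and N7 make a ring of four atoms.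

What would you say about the height of the barrier with only this in hand? The forecaster reasoned that a methyl transfer wants its two nitrogens in a line with the carbon. It reasoned that the small ring would bend that angle hard, so that both partial bonds at C2 should be long and weak. The forecaster argued further that N7 would have to withdraw its lone pair from the carbonyl group in order to attack the methyl carbon. From these costs it expected a height of the kind that thermal shifts of an alkyl group show.

The calculation gives an 80.7 kcal/mol barrier in electronic energy at B3LYP-D3/TZVP in the gas phase (above the reactant as the data set optimised it on its own). On that height: the blind forecast of 58.0 kcal/mol for the barrier in electronic energy at B3LYP-D3/TZVP in the gas phase (above the reactant as the data set optimised it on its own) came out 22.7 kcal/mol too low.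

Next question: where does the methyl carbon sit in the ring? The forecaster pictured the methyl group between the two nitrogens at roughly equal distances, with the new bond to N7 expected to be long. For the bond from N7 to the carbonyl carbon the forecaster thought that it should be strongly stretched though still partly bonded. It reasoned that C3 would become the linear carbon of the cumulated product only once the methyl transfer was essentially complete.

At the saddle point the calculation finds C2-N7 at 2.08 Å and C2-N4 at 2.11 Å and N7-C3 at 1.50 Å at the transition state. On the new bond to the methyl carbon: the forecast of 2.05 Å for C2-N7 came out 0.03 Å too short, which counts as a hit. On the bond to the carbonyl carbon: the forecast of 1.85 Å for N7-C3 came out 0.35 Å too long.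

How far has each bond come? You need a measure before you can ask that: bond orders are Wiberg bond orders in the IAO basis and charges are IAO charges, at B3LYP-D3(BJ)/def2-SVP on the data set's geometries. For the two bonds at the methyl carbon the calculation gives C2-N7 with a bond order of 0.44 at the transition state and C2-N4 with a bond order of 0.44. The two bonds at C3 appear as N7-C3 with a bond order of 0.82 and N4-C3 with a bond order of 1.46. In shares of the whole change, C2-N4 has made 56% of its change in bond order, and N7-C3 has made 27% of its change in bond order. On these two breaking bonds: C2-N4 is further along than N7-C3 at the transition state. For the ring as a whole the calculation gives a synchronicity of 0.82 at the transition state.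

That leaves the energy balance between the two sides. The calculation gives a reaction energy in electronic energy at B3LYP-D3/TZVP in the gas phase (between the molecules of the two sides, each as the data set optimised it on its own) that comes to 19.7 kcal/mol. And the way back, from the amine and its partner to the one molecule? For that direction the calculation gives a reverse barrier in electronic energy at B3LYP-D3/TZVP in the gas phase (above the separate products, each as the data set optimised it on its own) that comes to 60.9 kcal/mol.

The answer: a barrier of 80.7 kcal/mol in electronic energy at B3LYP-D3/TZVP in the gas phase (above the reactant as the data set optimised it on its own); a reaction energy of 19.7 kcal/mol in electronic energy at B3LYP-D3/TZVP in the gas phase (between the molecules of the two sides, each as the data set optimised it on its own).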